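Let us put the step on the board: `FC(F)[C:7]1=[CH:3][C@H:2]([SiH3:8])[CH:1]=[CH:9]1>>FC(F)[C:7]1=[CH:9][C@@H:1]([SiH3:8])[CH:2]=[CH:3]1`. The ring is a five-membered ring of C1, C2, C3, C7 and C9, with the silyl group on C2 and the difluoromethyl group on C7. Si8-C2 has to break and Si8-C1 has to form, so silicon passes from C2 to its ring neighbour C1. The ring bonds answer to that. C2-C3 rises to a double bond and C9-C7 rises to a double bond, while C1-C9 drops to a single bond and C7-C3 drops to a single bond. The step drawn here, read from left to right, is a [1,5]-sigmatropic shift of a silyl group around a cyclopentadiene ring.

We have one set of structures to work with: the saddle point and the minima on both sides were optimised at B3LYP-D3(BJ)/def2-SVP. Every other level here is a single point on these geometries, so the structures stay as they are and only the energy is worked out anew. What, then, do we want to know? How high is this saddle point above the reactant at the geometry's own level? What do the other levels give for it? And how far does each stand from the first figure?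

We need a convention on the board: the level is B3LYP-D3(BJ)/def2-SVP in the gas phase and the energies are given in electronic energy, unless something else is named; a barrier is counted from the reactant at its lowest located minimum. The calculation gives a barrier in electronic energy above the reactant at its lowest located minimum at B3LYP-D3(BJ)/def2-SVP in the gas phase that comes to 14.1 kcal/mol.

We change the basis set next and leave everything else alone. A single point returns a barrier in electronic energy above the reactant at its lowest located minimum at B3LYP-D3(BJ)/6-31G(d)//B3LYP-D3(BJ)/def2-SVP in the gas phase that comes to 14.3 kcal/mol.

Now we go back to the original basis set and take the other two functionals. The first of them brings a barrier in electronic energy above the reactant at its lowest located minimum at PBE0-D3(BJ)/def2-SVP//B3LYP-D3(BJ)/def2-SVP in the gas phase that comes to 11.7 kcal/mol. The second brings a barrier in electronic energy above the reactant at its lowest located minimum at ωB97X-D/def2-SVP//B3LYP-D3(BJ)/def2-SVP in the gas phase that comes to 14.0 kcal/mol.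

What about the two ends of the step? We run through the levels in the same order. We start from a 0.0 kcal/mol reaction energy in electronic energy between the separate, relaxed molecules of the two sides at B3LYP-D3(BJ)/def2-SVP in the gas phase. The change of basis set gives a 0.0 kcal/mol reaction energy in electronic energy between the separate, relaxed molecules of the two sides at B3LYP-D3(BJ)/6-31G(d)//B3LYP-D3(BJ)/def2-SVP in the gas phase. The next functional gives a 0.0 kcal/mol reaction energy in electronic energy between the separate, relaxed molecules of the two sides at PBE0-D3(BJ)/def2-SVP//B3LYP-D3(BJ)/def2-SVP in the gas phase. The last one gives a 0.0 kcal/mol reaction energy in electronic energy between the separate, relaxed molecules of the two sides at ωB97X-D/def2-SVP//B3LYP-D3(BJ)/def2-SVP in the gas phase.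

Now we set each barrier against the one at the geometry's own level, keeping that order. We take the basis set again. Going from B3LYP-D3(BJ)/def2-SVP to B3LYP-D3(BJ)/6-31G(d)//B3LYP-D3(BJ)/def2-SVP, in electronic energy in the gas phase, moves the barrier, counted from the reactant at its lowest located minimum, by 0.3 kcal/mol, which counts as about the same. Then we come to the two functionals. Going from B3LYP-D3(BJ)/def2-SVP to PBE0-D3(BJ)/def2-SVP//B3LYP-D3(BJ)/def2-SVP, in electronic energy in the gas phase, lowers the barrier, counted from the reactant at its lowest located minimum, by 2.4 kcal/mol. Going from B3LYP-D3(BJ)/def2-SVP to ωB97X-D/def2-SVP//B3LYP-D3(BJ)/def2-SVP, in electronic energy in the gas phase, moves the barrier, counted from the reactant at its lowest located minimum, by 0.1 kcal/mol, which counts as about the same.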